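The step under examination is the following: `[CuH:3]<-1(<-[CH:4](C[S@@+](CC2=CC(Nc3ccc(-c4c(cccc4)OC)cc32)(C)C)[O-])=[CH2:1]1)<-[C]1N(C(C)=C(C)N1C)C>>[Cu:3](<-[C]1N(C)C(C)=C(N1C)C)[CH2:1][CH2:4]C[S@+]([O-])CC1c2c(NC(C)(C=1)C)ccc(c2)-c1c(cccc1)OC`. As the drawing has it, C4-H3 forms, and Cu3-H3 and Cu3-C4 break. What happens here is the shift of a hydride from copper to the inner carbon of a bound alkene. Reading the drawing begins with the metal. Arrows mark atoms through which ligands lend electrons to the metal, and arrows from neighbouring carbons stand together for one side-on hold. Those neighbouring carbons are C1 and C4, joined by a double bond, and Cu3 also carries H3. At the start Cu3 bears a tetramethyl imidazolylidene carbene. That ligand is bound through the carbon between the nitrogens of its five-membered ring, and it stays on the metal throughout the step. C1 is the end carbon of the alkene. C4 carries one hydrogen and a side chain holding a sulfoxide, and that chain ends in a fused bicyclic amine bearing a methoxyphenyl group. In the final form, Cu3 holds the carbene and C1, while C4 holds the former H3: the alkene has become an alkyl group on copper.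

The drawing leaves some questions open. Which carbon of the alkene ends up on the metal? The direction of addition was set by the drawing and not found by the calculation, and the direction with Cu3 on C4 is not told here. Could the hydride attack the sulfoxide or another group instead? Whether the hydride would take another group of the molecule first was not examined. Which spin state describes the metal and its ligands? All three points were computed as singlets. Both energies and geometries were computed with OrbMol v2 (a neural network potential); the potential was trained to reproduce ωB97M-V/def2-TZVPD, and a small network, taught at that level on copper hydride insertions that leave copper on the inner carbon and on like steps at other metals, but on none that leave copper on the end carbon, corrected both geometries and energies.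

With those matters set, the points can be taken in turn. The first two lengths concern the metal. Cu3-H3 is 1.56 Å at the outset and 1.64 Å at the top. Cu3-C4 passes from 2.02 Å at the outset to 2.06 Å at the top. The next concerns the alkene itself. C4-C1 moves from 1.39 Å at the outset to 1.44 Å at the top. The new bond comes last. At the top C4-H3 is 1.59 Å. The finish is left to the drawing given above. Bond lengths at the end are left out, as too few were checked.

The energy profile completes the answer. The scale is gas-phase electronic energy, from the first minimum. The step has an 11.7 kcal/mol barrier. The path started from a single starting conformer. Counted from the start, the final form is 22.6 kcal/mol lower, which leaves 34.3 kcal/mol for the reverse step. The electronic energies hold no zero-point energy, while a hydrogen moves in this step.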